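Notes to self on a double hydrogen transfer. Start with what is drawn. In `C[CH:7]=[CH2:2]` the reacting atoms are the two alkene carbons: C7 carries a methyl group and one hydrogen, C2 is the terminal methylene end. In `N[CH:6](N)[NH2:3]` the central carbon C6 carries three amino groups and the hydrogen H6; one of those nitrogens is N3, which holds H3. The other two amino groups sit on C6 and stay as they are on both sides of the arrow.

The products are `N[C:6](N)=[NH:3]` and `C[CH2:7][CH3:2]`. Reading across the arrow: H6-C6 breaks and C7-H6 forms, H3-N3 breaks and C2-H3 forms. C6-N3 rises to a double bond, and C7-C2 drops to a single bond. So both hydrogens leave one molecule and land on neighbouring carbons of the other. At the saddle point the reacting atoms C6, H6, C7, C2, H3 and N3 form a ring of six atoms.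

What is open: how high is the barrier, what is the reaction energy, and how does each number depend on the level named with it? One convention to fix for these notes: the level is B3LYP-D3(BJ)/def2-SVP in the gas phase and the energies are given in electronic energy, unless something else is named; a barrier is counted from the separated molecules.

For the geometry's own level the calculation finds a 33.4 kcal/mol barrier in electronic energy above the separated molecules at B3LYP-D3(BJ)/def2-SVP in the gas phase. The accompanying value for the two sides is a reaction energy of -26.1 kcal/mol in electronic energy between the separate, relaxed molecules of the two sides at B3LYP-D3(BJ)/def2-SVP in the gas phase.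

Next, the same name with the dispersion term left off. Here comes a 39.1 kcal/mol barrier in electronic energy above the separated molecules at B3LYP/def2-SVP//B3LYP-D3(BJ)/def2-SVP in the gas phase. As for the term itself, at B3LYP-D3(BJ)/def2-SVP, in electronic energy, the D3(BJ) dispersion term lowers the barrier, counted from the separated molecules, by 5.7 kcal/mol. The computed energy change of the step is a reaction energy of -26.2 kcal/mol in electronic energy between the separate, relaxed molecules of the two sides at B3LYP/def2-SVP//B3LYP-D3(BJ)/def2-SVP in the gas phase.

Now the two single points with the other basis set. One of them has a 44.4 kcal/mol barrier in electronic energy above the separated molecules at M06-2X/def2-TZVP//B3LYP-D3(BJ)/def2-SVP in the gas phase. Against the starting level, in electronic energy in the gas phase, the change from B3LYP-D3(BJ)/def2-SVP to M06-2X/def2-TZVP//B3LYP-D3(BJ)/def2-SVP raises the barrier, counted from the separated molecules, by 10.9 kcal/mol. With it goes a reaction energy of -23.1 kcal/mol in electronic energy between the separate, relaxed molecules of the two sides at M06-2X/def2-TZVP//B3LYP-D3(BJ)/def2-SVP in the gas phase.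

The remaining level yields a 45.2 kcal/mol barrier in electronic energy above the separated molecules at ωB97M-V/def2-TZVP//B3LYP-D3(BJ)/def2-SVP in the gas phase, and beside it stands a reaction energy of -23.4 kcal/mol in electronic energy between the separate, relaxed molecules of the two sides at ωB97M-V/def2-TZVP//B3LYP-D3(BJ)/def2-SVP in the gas phase. For the shift to note down, in electronic energy in the gas phase, the change from B3LYP-D3(BJ)/def2-SVP to ωB97M-V/def2-TZVP//B3LYP-D3(BJ)/def2-SVP raises the barrier, counted from the separated molecules, by 11.8 kcal/mol.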